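`C[Si](C)(C)C[CH2:4][CH2:7][O:1][CH:8]=[O:9]`

The ester oxygen O1 sits on C7, a methylene carbon, and joins it to C8, the formyl carbon, which carries a double bond to O9. The neighbouring carbon C4 bears H4 and a trimethylsilylmethyl group, so the silicon stands two bonds away from C4. The step as drawn is `C[Si](C)(C)C[CH2:4][CH2:7][O:1][CH:8]=[O:9]>>C[Si](C)(C)C[CH:4]=[CH2:7].[O:1]=[CH:8][OH:9]`. The step drawn here, read from left to right, is an ester pyrolysis (syn elimination of an acid from a carboxylic or carbonic ester).

The drawn structures fix the bookkeeping. H4 leaves C4 for O9: H4-C4 breaks, H4-O9 forms, and C7-O1 breaks. On the way to the two molecules on the right, C4-C7 rises to a double bond, O1-C8 rises to a double bond, and C8-O9 drops to a single bond. The atoms H4, C4, C7, O1, C8 and O9 form a ring of six atoms at the transition state.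

From the structures alone, one would expect the carbon-silicon bond next to C4 to stabilize the developing C4-C7 double bond and so to lower the barrier somewhat below that of a plain alkyl formate. The forecaster pictured one coupled event with a single transition state, so the path should run in one stage. It reasoned that the hydrogen must detach before the new bond is established, so H4-C4 should change before H4-O9. The forecaster judged that the transition state would be central.

Two conventions apply from here on. The bond orders are of Wiberg's kind, in the IAO basis. The level is B3LYP-D3(BJ)/def2-SVP in the gas phase and the energies are given in electronic energy, unless something else is named; a barrier is counted from the minimum at the reactant end of the path.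

Along the path the bonds to watch are H4-O9, H4-C4 and C7-O1, and at 26% of the stretch of the path in which the bonds change the electronic energy at B3LYP-D3(BJ)/def2-SVP in the gas phase is 31.4 kcal/mol above the minimum at the reactant end of the path, with H4-O9 at 1.72 Å (bond order 0.07), H4-C4 at 1.09 Å (0.83), C7-O1 at 1.78 Å (0.75). Where does the transition state lie? The transition state lies at 62% of the stretch of the path in which the bonds change. For the height of this saddle point, the calculation gives a barrier of 52.3 kcal/mol in electronic energy above the minimum at the reactant end of the path at ωB97M-V/def2-TZVP//B3LYP-D3(BJ)/def2-SVP in the gas phase. Beside it stands a barrier of 48.5 kcal/mol in electronic energy above the minimum at the reactant end of the path at B3LYP-D3(BJ)/def2-SVP in the gas phase. The blind forecast of 40.0 kcal/mol for the barrier in electronic energy above the minimum at the reactant end of the path at B3LYP-D3(BJ)/def2-SVP in the gas phase lies 8.5 kcal/mol under the calculated value.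

How far have the bonds come at that saddle point? The blind forecast that the transition state would be central holds: judged by how far the bond changes have come at the transition state, 52% on average (under 40% early, over 60% late), the transition state is central; the per cent of the stretch says where it lies on the way, which is another measure. Bond by bond, H4-C4 is half changed at 62% of the stretch of the path in which the bonds change, H4-O9 is half changed at 64% of that stretch, and C7-O1 is half changed at 57% of that stretch. As to the sequence, the blind forecast that H4-C4 would change before H4-O9 along the path stays open: the calculation does not settle it. The forecast that the path would run in one stage holds: along the path the bonds change in one stage.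

Turning again to H4-O9, H4-C4 and C7-O1, at 96% of the stretch of the path in which the bonds change the electronic energy at B3LYP-D3(BJ)/def2-SVP in the gas phase is 29.9 kcal/mol above the minimum at the reactant end of the path, with H4-O9 at 0.99 Å (bond order 0.74), H4-C4 at 1.77 Å (0.08), C7-O1 at 2.20 Å (0.07). At 96% of that stretch the path is not yet at its end: the energy there lies 20.8 kcal/mol above the minimum at the product end of the path. The step has a 9.1 kcal/mol reaction energy in electronic energy between the minima at the two ends of the path at B3LYP-D3(BJ)/def2-SVP in the gas phase.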